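`C[CH:9](CC(O)O)[CH:3](O)[OH:1]`

Two hydroxyl groups and one hydrogen sit on C3 of `C[CH:9](CC(O)O)[CH:3](O)[OH:1]`, and the neighbouring carbon C9 carries a methyl group, one hydrogen and a methylene group, as drawn in `C[CH:9](CC(O)O)[CH:3](O)[OH:1]>>O[CH:3]=[O:1].C[CH2:9]CC(O)O`. The class of this step gathers steps that start from one molecule, drawn from two public data sets and recomputed at one level, in each of which, as here, a carbon-hydrogen bond forms, a carbon-carbon bond breaks, a hydrogen-oxygen bond breaks and a carbon-oxygen single bond becomes a double bond. The sorting looks at the changing bonds and at which of them share an atom, at nothing beyond in the molecule; the members hold up to 10 non-hydrogen atoms. The reactant is a four-carbon chain with a methyl branch at C9, and each end of that chain is a carbon bearing two hydroxyl groups. C3 is one of these ends, and the methylene group on C9 leads to the other. One hydroxyl group on C3 is O1-H1, and its oxygen and hydrogen are the reacting atoms of that group. O1-H1 breaks and C9-H1 forms. C3-C9 breaks in the same step, and C3-O1 rises to a double bond. At the saddle point the reacting atoms form a ring of four atoms, running from C3 to O1, to H1, to C9 and back to C3. Two molecules result. One is formic acid, `[O:1]=[CH:3]O`, in which C3 bears the double bond to O1, the second hydroxyl group and its hydrogen. The other is `C[CH2:9]CC(O)O`, an unbranched four-carbon chain with the former H1 on C9 in the place of C3 and with two hydroxyl groups on its end carbon. The two barriers are taken from the minimum at the reactant end of the path; one level serves throughout, B3LYP-D3(BJ)/def2-SVP, for geometries and harmonic frequencies too; free energies are for an ideal gas at 1 atm, 298.15 K; in this class one molecule passes through the saddle point. Three terms lead from the electronic barrier to the free energy of activation: zero-point energy, thermal enthalpy, and minus the temperature times the entropy, each as a change. The electronic barrier of this step, 70.9 kcal/mol, becomes 65.0 kcal/mol in free energy: the correction amounts to -5.9 kcal/mol. Taken alone the entropy term amounts to -0.5 kcal/mol; with one molecule, translation is kept and rotation nearly so, and what changes is vibration. The class is counted over 191 steps: their median correction is -5.2 kcal/mol, and four in five of them fall between -6.4 kcal/mol and -3.9 kcal/mol; the step told here lies inside that range. With only the electronic barrier of a further step in hand: take off 5.2 kcal/mol, keep 1.3 kcal/mol as margin; at least four of five counted steps lay inside. For this step the median correction gives 65.7 kcal/mol, the computed barrier 65.0 kcal/mol: a gap of 0.7 kcal/mol, inside the margin.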